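Student: When this diazo ketone loses nitrogen, how high is the barrier, and how much does that number depend on the level of theory?

Tutor: Start with the bonds. On the way from `CC(=O)O[C@@H:4](C)[C:7](=O)[CH:3]=[N+:5]=[N-:9]` to `CC(=O)O[C@@H:4](C)[CH:3]=[C:7]=O` and `[N:5]#[N:9]`, C4-C3 forms, while C4-C7 and C3-N5 break. C7-C3 rises to a double bond, N5-N9 rises to a triple bond, and N5 and N9 leave as a molecule of their own. Now read the drawing again with those changes in mind. In the reactant, C4 carries the oxygen of the acetate group and the methyl group, and it is joined to the carbonyl carbon C7. C7 is joined to C3, the carbon that holds the diazo group and a hydrogen. So C4 changes partners, from C7 to C3, and C7 keeps two neighbours, C3 and its oxygen.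

All of this happens in one reaction step, with one saddle point between the two sides. That leaves some open questions. How high does that saddle point stand above the reactant? What is the reaction energy? And how far do these numbers differ from level to level?

The saddle point and the minima on both sides were optimised at B3LYP-D3(BJ)/def2-SVP, and each further level below is a single point on those optimised structures. Unless something else is named, an energy here is an electronic energy at B3LYP-D3(BJ)/def2-SVP in the gas phase, and a barrier is counted from the reactant at its lowest located minimum. For this step, the calculation gives a barrier in electronic energy above the reactant at its lowest located minimum at B3LYP-D3(BJ)/def2-SVP in the gas phase that comes to 49.4 kcal/mol. For the two sides, it gives a reaction energy in electronic energy between the separate, relaxed molecules of the two sides at B3LYP-D3(BJ)/def2-SVP in the gas phase that comes to -24.1 kcal/mol.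

Let us take the other levels one at a time, beginning with the one that keeps the basis set of the optimisation. This single point brings a barrier in electronic energy above the reactant at its lowest located minimum at B3LYP/def2-SVP//B3LYP-D3(BJ)/def2-SVP in the gas phase that comes to 49.5 kcal/mol. Beside that barrier stands a reaction energy in electronic energy between the separate, relaxed molecules of the two sides at B3LYP/def2-SVP//B3LYP-D3(BJ)/def2-SVP in the gas phase that comes to -27.1 kcal/mol. Going from B3LYP-D3(BJ)/def2-SVP to B3LYP/def2-SVP//B3LYP-D3(BJ)/def2-SVP, in electronic energy in the gas phase, moves the barrier, counted from the reactant at its lowest located minimum, by 0.1 kcal/mol, which counts as about the same.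

Two levels remain, and they share a functional and differ in basis set. The first of the pair brings a barrier in electronic energy above the reactant at its lowest located minimum at ωB97X-D/6-311+G(d,p)//B3LYP-D3(BJ)/def2-SVP in the gas phase that comes to 44.5 kcal/mol. Its partner figure for the two sides is a reaction energy in electronic energy between the separate, relaxed molecules of the two sides at ωB97X-D/6-311+G(d,p)//B3LYP-D3(BJ)/def2-SVP in the gas phase that comes to -32.3 kcal/mol. Going from B3LYP-D3(BJ)/def2-SVP to ωB97X-D/6-311+G(d,p)//B3LYP-D3(BJ)/def2-SVP, in electronic energy in the gas phase, lowers the barrier, counted from the reactant at its lowest located minimum, by 4.9 kcal/mol.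

Now for the last basis set. Here the computed values are a barrier in electronic energy above the reactant at its lowest located minimum at ωB97X-D/def2-TZVP//B3LYP-D3(BJ)/def2-SVP in the gas phase that comes to 44.7 kcal/mol and a reaction energy in electronic energy between the separate, relaxed molecules of the two sides at ωB97X-D/def2-TZVP//B3LYP-D3(BJ)/def2-SVP in the gas phase that comes to -32.7 kcal/mol. Going from B3LYP-D3(BJ)/def2-SVP to ωB97X-D/def2-TZVP//B3LYP-D3(BJ)/def2-SVP, in electronic energy in the gas phase, lowers the barrier, counted from the reactant at its lowest located minimum, by 4.7 kcal/mol.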